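Notes on this one, for later use. Bonds to make in `CC(=O)/[CH:3]=[N+:7](/C)[O-:5].Br[C:1]#[CH:6]>>CC(=O)[C@H:3]1[N:7](C)[O:5][CH:6]=[C:1]1Br`: C3-C1 and O5-C6. No bond breaks outright as drawn; C3-N7 drops to a single bond and C1-C6 drops to a double bond. As drawn, from left to right, this step is a 1,3-dipolar cycloaddition of a nitrone to an alkyne.

On the left stands `CC(=O)/[CH:3]=[N+:7](/C)[O-:5]`: C3 carries one hydrogen and the acetyl group and is double-bonded to N7. N7 carries the methyl group and O5, with the formal plus charge on N7 and the formal minus charge on O5. On the right stands `Br[C:1]#[CH:6]`, two carbons joined by a triple bond: C1 carries the bromine, C6 carries a hydrogen.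

Going round the new links, C3 goes to C1, C1 to C6, C6 to O5, O5 to N7 and N7 back to C3, so the drawn product `CC(=O)[C@@H:3]1[C:1](Br)=[CH:6][O:5][N:7]1C` holds a ring of five atoms. In that ring C1 and C6 are doubly bonded, the bromine stays on C1, the acetyl group stays on C3 and the methyl group stays on N7. C3 is a stereocentre as drawn. At the transition state the reacting atoms form a ring of five atoms, and the shape is s-trans: the non-reacting carbonyl group on C3 has its oxygen on the side of its bond to C3 away from the double bond C3-N7.

What remains open is the energy and the timing of C3-C1 and O5-C6. What follows is electronic energy at B3LYP-D3(BJ)/def2-SVP in the gas phase, with each barrier counted from the complex of the two partners, wherever nothing else is named. Bond orders are Wiberg bond orders in the IAO basis.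

The pairs to watch are C3 with C1 and O5 with C6: the point at 1% of the stretch of the path in which the bonds change has an electronic energy at B3LYP-D3(BJ)/def2-SVP in the gas phase of 6.4 kcal/mol above the complex of the two partners, with 2.74 Å for C3-C1 (bond order 0.05), 2.43 Å for O5-C6 (0.07).

Where on the stretch does the transition state lie? The transition state is reached at 39% of the stretch of the path in which the bonds change. How high does it stand? In the calculation the climb comes out as a 15.0 kcal/mol barrier at B3LYP-D3(BJ)/def2-SVP in the gas phase, in electronic energy, above the complex of the two partners. Beside it stands a 17.5 kcal/mol barrier at ωB97M-V/def2-TZVP//B3LYP-D3(BJ)/def2-SVP in the gas phase, in electronic energy, above the complex of the two partners.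

Is the transition state early or late by the bonds? Early or late is judged here by the bond orders: on average the two forming bonds have come 30% of their way at the transition state (early under 40%, late over 60%), which makes it early; the place on the way, in per cent of the stretch, is a second measure. Which of C3-C1 and O5-C6 has come further there? At the transition state, O5-C6 and C3-C1 are about equally far along. Do the two change together or one after the other? Along the path C3-C1 and O5-C6 change together. Bond by bond, C3-C1 is half changed at 54% of the stretch of the path in which the bonds change, and O5-C6 is half changed at 55% of that stretch. The path has a single stage.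

Back to C3-C1 and O5-C6 again: the point at 98% of the stretch of the path in which the bonds change has an electronic energy at B3LYP-D3(BJ)/def2-SVP in the gas phase of 33.7 kcal/mol below the complex of the two partners, with 1.58 Å for C3-C1 (bond order 0.93), 1.44 Å for O5-C6 (1.00). The path goes on beyond the point at 98% of that stretch: the energy there is still 10.2 kcal/mol above the minimum at the product end of the path. The calculation gives a -43.9 kcal/mol reaction energy at B3LYP-D3(BJ)/def2-SVP in the gas phase, in electronic energy, between the minima at the two ends of the path.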